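In `c1ccc([C:7]([CH:6]=[C:5]=[O:4])=[O:9])cc1` a phenyl group sits on the carbonyl carbon C7, which is bonded through the CH carbon C6 to the ketene carbon C5. In `C[C:10](C(F)F)=[O:2]` the carbonyl carbon C10 carries a methyl group and a difluoromethyl group, and its oxygen is O2. The whole change reads `c1ccc([C:7]([CH:6]=[C:5]=[O:4])=[O:9])cc1.C[C:10](C(F)F)=[O:2]>>C[C@:10]1(C(F)F)[O:9][C:7](c2ccccc2)=[CH:6][C:5](=[O:4])[O:2]1`. As drawn, from left to right, this step is a [4+2] cycloaddition of an alpha-oxoketene with a carbonyl compound to a 1,3-dioxin-4-one. Two bonds form, O9-C10 and C5-O2. C7-C6 rises to a double bond, while O9-C7, C6-C5 and C10-O2 each drop to a single bond. The product `C[C@@]1(C(F)F)OC(=O)C=C(c2ccccc2)O1` holds a six-membered ring.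

The forecaster reasoned that O2 attacking the electrophilic ketene carbon C5 would be the leading interaction. It reasoned that the difluoromethyl group on C10 would make O2 a poorer donor and thereby raise the barrier. It mistakenly thought that the phenyl group on C7, which is in fact only cross-conjugated with the forming enolate, would delocalize the developing charge, and so expected it to lower the barrier somewhat. For the reaction energy, the forecaster argued that trading two pi bonds for two sigma bonds should release energy. It thought that an acetal-like carbon with an electron-poor substituent would temper the release.

What follows is electronic energy at ωB97M-V/def2-TZVP on geometries from B3LYP-D3(BJ)/def2-SVP in the gas phase wherever nothing else is named, with each barrier counted from the separated molecules. The saddle point presents a 3.2 kcal/mol barrier in electronic energy above the separated molecules at ωB97M-V/def2-TZVP//B3LYP-D3(BJ)/def2-SVP in the gas phase. The blind forecast of 17.0 kcal/mol for the barrier in electronic energy above the separated molecules at ωB97M-V/def2-TZVP//B3LYP-D3(BJ)/def2-SVP in the gas phase was 13.8 kcal/mol too high.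

This bare electronic figure is one of several for a single saddle point. The zero-point correction yields a 4.7 kcal/mol barrier in electronic energy with zero-point energy above the separated molecules at ωB97M-V/def2-TZVP//B3LYP-D3(BJ)/def2-SVP in the gas phase. Thermal terms bring a 4.0 kcal/mol barrier in enthalpy above the separated molecules at ωB97M-V/def2-TZVP//B3LYP-D3(BJ)/def2-SVP in the gas phase. In free energy the calculation arrives at an 18.7 kcal/mol barrier in free energy (harmonic, 1 atm) above the separated molecules at ωB97M-V/def2-TZVP//B3LYP-D3(BJ)/def2-SVP in the gas phase. A different treatment of the low modes gives a 19.1 kcal/mol barrier in free energy (low modes after Grimme, 1 atm) above the separated molecules at ωB97M-V/def2-TZVP//B3LYP-D3(BJ)/def2-SVP in the gas phase. The standard state of a free energy for dissolved species fixes the concentration at which each of them is counted. Changing that reference gives a 16.8 kcal/mol barrier in free energy (harmonic, 1 M) above the separated molecules at ωB97M-V/def2-TZVP//B3LYP-D3(BJ)/def2-SVP in the gas phase, and with the low modes treated as before it gives a 17.2 kcal/mol barrier in free energy (low modes after Grimme, 1 M) above the separated molecules at ωB97M-V/def2-TZVP//B3LYP-D3(BJ)/def2-SVP in the gas phase.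

The two partners also form a complex, and this minimum offers a second starting point. Counted from there, the calculation has a 10.4 kcal/mol barrier in electronic energy above the complex of the two partners at ωB97M-V/def2-TZVP//B3LYP-D3(BJ)/def2-SVP in the gas phase. The zero-point correction makes this an 11.0 kcal/mol barrier in electronic energy with zero-point energy above the complex of the two partners at ωB97M-V/def2-TZVP//B3LYP-D3(BJ)/def2-SVP in the gas phase, and thermal terms make it a 10.0 kcal/mol barrier in enthalpy above the complex of the two partners at ωB97M-V/def2-TZVP//B3LYP-D3(BJ)/def2-SVP in the gas phase. The free energies from this zero include a 13.4 kcal/mol barrier in free energy (harmonic, 1 atm) above the complex of the two partners at ωB97M-V/def2-TZVP//B3LYP-D3(BJ)/def2-SVP in the gas phase and a 12.5 kcal/mol barrier in free energy (low modes after Grimme, 1 atm) above the complex of the two partners at ωB97M-V/def2-TZVP//B3LYP-D3(BJ)/def2-SVP in the gas phase. Both starting points refer to one and the same saddle point. Counted from the complex of the two partners the barrier in electronic energy at B3LYP-D3(BJ)/def2-SVP in the gas phase is 9.8 kcal/mol higher than counted from the separated molecules. One caution: in a basis of this size each partner borrows the other's basis functions once the two are close, which lowers the complex and the transition state by a few kcal/mol against the separated molecules (basis-set superposition).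

Beyond the saddle point lies the product. The step yields a -30.9 kcal/mol reaction energy in electronic energy between the separate, relaxed molecules of the two sides at ωB97M-V/def2-TZVP//B3LYP-D3(BJ)/def2-SVP in the gas phase. The blind forecast of -22.0 kcal/mol for the reaction energy in electronic energy between the separate, relaxed molecules of the two sides at ωB97M-V/def2-TZVP//B3LYP-D3(BJ)/def2-SVP in the gas phase was 8.9 kcal/mol too high. The path has a -23.4 kcal/mol reaction energy in electronic energy between the minima at the two ends of the path at ωB97M-V/def2-TZVP//B3LYP-D3(BJ)/def2-SVP in the gas phase. It also has a -23.5 kcal/mol reaction energy in electronic energy between the minima at the two ends of the path at B3LYP-D3(BJ)/def2-SVP in the gas phase.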